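How high is the barrier of the step `CO/[CH:7]=[CH:1]/[CH:5]=[CH2:8].O=C(C1CC1)[CH:6]=[CH2:4]>>CO[C@@H:7]1[CH:1]=[CH:5][CH2:8][C@H:6](C(=O)C2CC2)[CH2:4]1`, when one and the same saddle point can be quoted as several numbers?

Two bonds form, C8-C6 and C7-C4. C5-C1 rises to a double bond, while C8-C5, C1-C7 and C6-C4 each drop to a single bond. The drawn product is a six-membered carbon ring holding all six of these atoms, with the methoxy group on C7 and the cyclopropyl carbonyl group on C6. As drawn, from left to right, this step is a Diels-Alder reaction. The transition state is endo. Three questions are open. How high does the saddle point stand in bare electronic energy? Where does it stand in each further kind of energy? From which starting point is the count made?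

Unless something else is named, barriers are counted from the separated molecules and given in electronic energy, in the gas phase, at ωB97M-V/def2-TZVP//B3LYP-D3(BJ)/def2-SVP. The calculation arrives at a barrier of 16.8 kcal/mol at ωB97M-V/def2-TZVP//B3LYP-D3(BJ)/def2-SVP in the gas phase, in electronic energy, above the separated molecules. The next kind of energy brings a barrier of 18.7 kcal/mol at ωB97M-V/def2-TZVP//B3LYP-D3(BJ)/def2-SVP in the gas phase, in electronic energy with zero-point energy, above the separated molecules. Then comes a barrier of 17.8 kcal/mol at ωB97M-V/def2-TZVP//B3LYP-D3(BJ)/def2-SVP in the gas phase, in enthalpy, above the separated molecules. The free energy of activation is the difference in Gibbs free energy between the transition state and the starting point of the count. Its harmonic form comes to a barrier of 32.3 kcal/mol at ωB97M-V/def2-TZVP//B3LYP-D3(BJ)/def2-SVP in the gas phase, in free energy (harmonic, 1 atm), above the separated molecules. The treatment of the low modes brings a barrier of 33.0 kcal/mol at ωB97M-V/def2-TZVP//B3LYP-D3(BJ)/def2-SVP in the gas phase, in free energy (low modes after Grimme, 1 atm), above the separated molecules. With the standard state changed as well, the value is a barrier of 31.1 kcal/mol at ωB97M-V/def2-TZVP//B3LYP-D3(BJ)/def2-SVP in the gas phase, in free energy (low modes after Grimme, 1 M), above the separated molecules.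

The count can also begin elsewhere. The two partners form a complex, and this minimum at the reactant end of the path is a starting point of its own. From it the calculation places a barrier of 20.1 kcal/mol at ωB97M-V/def2-TZVP//B3LYP-D3(BJ)/def2-SVP in the gas phase, in electronic energy, above the complex of the two partners. The same starting point carries a barrier of 23.1 kcal/mol at ωB97M-V/def2-TZVP//B3LYP-D3(BJ)/def2-SVP in the gas phase, in free energy (low modes after Grimme, 1 M), above the complex of the two partners.

Where does the step lead? The step has a -33.6 kcal/mol reaction energy at ωB97M-V/def2-TZVP//B3LYP-D3(BJ)/def2-SVP in the gas phase, in electronic energy, between the minima at the two ends of the path. The calculation also finds a -29.6 kcal/mol reaction energy at B3LYP-D3(BJ)/def2-SVP in the gas phase, in electronic energy, between the minima at the two ends of the path.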